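On seeing `C(Nc1ccc(Cl)cc1)(=O)[C@@H](C)[N:4]1CCC(Oc2ccnc3c2cc(cc3)F)CC1.[CH3:6][Cl:9]>>C[C@H](C(=O)Nc1ccc(Cl)cc1)[N@+:4]1([CH3:6])CC[C@H](Oc2ccnc3ccc(F)cc23)CC1.[Cl-:9]`, the forecaster thought of two neutral partners turning into a cation and an anion.

The change drawn is a displacement of halide from an alkyl halide by a tertiary amine. Two bonds are at stake: N4-C6 forms and C6-Cl9 breaks. In the product N4 carries the formal positive charge, and chlorine stands alone as chloride.

What would the barrier depend on? The forecaster reasoned that no surroundings would ease this separation of charge. It expected only the ion pair's own electrostatics and the substrate's help to pay for it. The forecaster thought N4 a fairly good nucleophile for a trialkyl amine. The forecaster judged the branched group on N4 a penalty, and it expected the carbonyl beside that branch to draw away some electron density.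

What could offset those penalties? The forecaster expected help from the large polarizable molecule. The forecaster argued that the amide hydrogen could turn toward the departing chloride and hold it. The carbonyl oxygen could also sit near the developing ammonium centre. The forecaster expected these contacts to lower the barrier noticeably, though the branching at N4 should offset part of the gain. The forecaster concluded with one number from that balance.

What would the two changing bonds look like? The forecaster reasoned that C6-Cl9 would need substantial stretching for the ionic attraction to pay back. The forecaster expected N4-C6 to be longer than its final value but well formed.

How high is the barrier? The source of both geometries and energies is OrbMol v2, a neural network potential. For the energies, values are gas-phase electronic energy, counted from the two partners' complex, if nothing else is said. The computation finds a barrier of 35.9 kcal/mol; the blind forecast of 22.0 kcal/mol for the barrier came out 13.9 kcal/mol too low. The barrier rests on a single starting conformer.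

What does the saddle point look like? The three reacting atoms stand in a line, with N4-C6-Cl9 at 175° at the saddle point.

How far have the bonds and the charge moved there? Bond orders (Wiberg) and charges were taken from GFN2-xTB. The computed structure shows N4-C6 with a bond order of 0.42 at the transition state and C6-Cl9 with a bond order of 0.51. Between the two molecules, the substrate has given up charge at the transition state, and the chloromethane has taken up charge at the transition state.

What of the bond that breaks? The reactant side has a C6-Cl9 length of 1.79 Å at the reactant end of the path. The computed saddle point has C6-Cl9 measuring 2.31 Å at the saddle. The guess of 2.35 Å for C6-Cl9 lay 0.04 Å too long.

And the bond that forms? The product has N4-C6 measuring 1.50 Å in the path's last minimum. The saddle point shows an N4-C6 separation of 1.95 Å at the transition state. The guess of 2.00 Å for N4-C6 lay 0.05 Å too long. The potential approximates ωB97M-V/def2-TZVPD.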